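`[BH3-:7][NH3+:4].CCC/[CH:1]=[N:2]/C`

Let's begin with what has to happen. Two bonds have to form, H4-N2 and H7-C1, and two have to break, H4-N4 and B7-H7. Now look at the partners. On one side you have `[BH3-][NH3+]`, labelled `[BH3-:7][NH3+:4]`. Boron and nitrogen are bonded to each other, with a formal negative charge on B7 and a formal positive charge on N4. B7 carries H7 and N4 carries H4. On the other side you have the imine `CCC/C=N/C`, labelled `CCC/[CH:1]=[N:2]/C`. C1 is double-bonded to N2, a propyl chain stands on C1, and a methyl group stands on N2.

What moves? Two hydrogens. H4 goes from N4 to N2, and H7 goes from B7 to C1. C1-N2 drops to a single bond, and the imine ends as the amine `CCCCNC`. Count the atoms on each side: the imine takes up two hydrogens, one on each end of its double bond, and the other partner gives up two, one from each of its heavy atoms. That partner ends as `[BH2:7][NH2:4]`, with B7 and N4 still bonded and the formal charges gone from the drawing.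

What is open? Where on the path does the transition state lie? How high does it stand? And do these four bonds change together or one after the other?

Before we walk the path, we need two conventions. Energies are given in electronic energy at B3LYP-D3(BJ)/def2-SVP in the gas phase, unless something else is named, and a barrier is counted from the complex of the two partners. Bond orders are Wiberg bond orders in the IAO basis and charges are IAO charges.

Walk from the reactant end toward the products, and keep your eye on four distances: H4 between N4 and N2, and H7 between B7 and C1. What do you see at the first stop? At 26% of the stretch of the path in which the bonds change the electronic energy at B3LYP-D3(BJ)/def2-SVP in the gas phase is 15.6 kcal/mol above the complex of the two partners, with H4-N2 at 1.53 Å (bond order 0.22), H7-C1 at 1.83 Å (0.11), H4-N4 at 1.09 Å (0.69), B7-H7 at 1.24 Å (0.84).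

Go on to the top of the path. Where is it? The transition state lies at 40% of the stretch of the path in which the bonds change. How high is it? The calculation finds a barrier of 19.4 kcal/mol in electronic energy above the complex of the two partners at B3LYP-D3(BJ)/def2-SVP in the gas phase, and next to it stands a barrier of 23.2 kcal/mol in electronic energy above the complex of the two partners at ωB97M-V/def2-TZVP//B3LYP-D3(BJ)/def2-SVP in the gas phase. And what kind of transition state is this? Judged by how far the bond changes have come, the transition state is early.

Stay at the saddle point for a moment. Take the pair of bonds that share H4, then the pair that share H7. H4-N4 and H4-N2 are about equally far along at the transition state, and B7-H7 and H7-C1 are about equally far along at the transition state.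

Now step past the top, toward the products, and look again at the same four distances. At 50% of the stretch of the path in which the bonds change the electronic energy at B3LYP-D3(BJ)/def2-SVP in the gas phase is 15.4 kcal/mol above the complex of the two partners, with H4-N2 at 1.10 Å (bond order 0.66), H7-C1 at 1.50 Å (0.42), H4-N4 at 1.51 Å (0.24), B7-H7 at 1.43 Å (0.50).

That leaves the question of order. Do the bonds change together or one after the other? Along the path the bonds change in one stage. You can place each bond on the path as well. For the pair at H4, H4-N2 is half changed at 42% of the stretch of the path in which the bonds change, and H4-N4 is half changed at 42% of that stretch. For the pair at H7, B7-H7 is half changed at 50% of that stretch, and H7-C1 is half changed at 52% of that stretch.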